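A: Four bonds are at stake in `C[C@:3]1(c2cc(F)cc(F)c2)[CH2:4][C:5](=O)[O:6]1>>C[C:3](c1cc(F)cc(F)c1)=[O:6].O=[C:5]=[CH2:4]`. C4-C3 and O6-C5 break, while C4-C5 and C3-O6 each rise to a double bond.

B: Does any bond form between atoms that start apart?

A: None does. All four are ring bonds of the lactone `C[C@:3]1(c2cc(F)cc(F)c2)[CH2:4][C:5](=O)[O:6]1`, so the two pairs that end up doubly bonded are neighbours from the outset. The ring as drawn has four atoms: C3, C4, C5 and O6.

B: Walk round that ring. What sits on each atom?

A: C3 carries the methyl group and the difluorophenyl ring, which has a fluorine at both meta positions. C4 is a methylene group between C3 and C5. C5 is the carbonyl carbon of the lactone, and its exocyclic oxygen stays on it. O6 is the ring oxygen, joined to C3 and C5.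

B: Where does each atom land?

A: C3 and O6 leave as the carbonyl group of the ketone `C[C:3](=[O:6])c1cc(F)cc(F)c1`, with the methyl group and the difluorophenyl ring still on C3. C4 and C5 leave as the ketene `[CH2:4]=[C:5]=O`, whose oxygen is the one that C5 held as a carbonyl oxygen in the lactone.

B: C3 is drawn as a stereocentre. What becomes of it?

A: In the lactone C3 bears four different groups. In the ketone it has three neighbours, so the stereocentre is gone.

B: How high is the saddle point between the lactone and these two products?

A: No structure was relaxed in a solvent: each number there rests on single points at the gas-phase geometries and is set against the gas phase; energies are electronic, at B3LYP-D3(BJ)/def2-SVP, the barrier counted from the minimum at the reactant end of the path; 0.5 kcal/mol or less counts as about the same. The calculation gives the step from the lactone to ketone and ketene a barrier of 48.2 kcal/mol in the gas phase.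

B: In acetonitrile the conductor-like model raises the barrier by 0.2 kcal/mol and SMD raises it by 0.5 kcal/mol: both count as about the same as in the gas phase.

A: In toluene the conductor-like model raises the barrier by 0.2 kcal/mol and SMD raises it by 0.6 kcal/mol: the first counts as about the same as in the gas phase.

B: Acetonitrile and toluene leave the barrier about where the other does, 0.0 kcal/mol apart, both in the conductor-like model.

A: By charge is meant the IAO charge.

B: The labelled atoms are the ring atoms of the lactone as drawn, C3, C4, C5 and O6, and the bonds that change at them are C4-C3 and O6-C5, which break, and C4-C5 and C3-O6, which rise to double bonds.

A: The labelled atoms bear 0.18 e more charge, whatever its sign, at the transition state than at the reactant end of the path. In every 100 steps computed alike whose labelled atoms bear over 0.10 e more charge, signs aside, at the transition state, acetonitrile in the conductor-like model lowers the barrier in 64, raises it in 15 and leaves it about the same in 21: this step belongs to the 21 with about the same barrier; in SMD acetonitrile leaves this step's barrier about the same.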